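Start with the substrate as drawn, `CO[C:8](=[CH2:3])[O:5][CH2:1]/[CH:9]=[CH:6]/c1ccccc1F`. C8 carries a methoxy group, the oxygen O5 and a double bond to C3, a bare methylene end with two hydrogens and no substituent. O5 leads on to a second methylene, C1, and C1 is joined to C9, which has one hydrogen. C9 and C6 share a trans alkene, and C6 carries a phenyl ring with a fluorine on the ring carbon next to the point of attachment. Apart from hydrogen, the methoxy group on C8 and the fluorophenyl ring on C6 are the only substituents on the six atoms C3, C8, O5, C1, C9 and C6.

C3 and C6 are the two ends of that chain, and the reaction joins them: C3-C6 forms and O5-C1 breaks. C8-O5 rises to a double bond, giving the ester carbonyl, and C3-C8 drops to a single bond. C1-C9 rises to a double bond, leaving a vinyl group, and C9-C6 drops to a single bond. C6 ends up with four different groups: hydrogen, the fluorophenyl ring, the vinyl group and the methylene C3 with its ester.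

The two rival paths make and break exactly these bonds. They go by the names chair and boat, after the way the six atoms of the reacting ring lie at the saddle point, roughly as in those two forms of cyclohexane. As drawn, the chair path leads to `[CH2:1]=[CH:9][C@@H:6]([CH2:3][C:8](=[O:5])OC)c1ccccc1F` and the boat path to `[CH2:1]=[CH:9][C@H:6]([CH2:3][C:8](=[O:5])OC)c1ccccc1F`. These are mirror images, and since the substrate is achiral, each path gives both.

The forecaster reasoned that the chair would keep the two partial bonds staggered. It expected that the boat would bring eclipsing across the forming bond and would push the aryl group toward the ester oxygen and the methoxy group. The forecaster reasoned that torsional cost in the boat would be the main source of the difference, since C3 would offer only a methylene. The forecaster expected that the chair path would have the lower barrier, and that the gap would be clear.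

Unless the sentence names something else, read every energy as electronic energy at ωB97M-V/def2-TZVP on geometries from B3LYP-D3(BJ)/def2-SVP in the gas phase and every barrier as measured from the reactant at its lowest located minimum. The blind forecast that the chair path would have the lower barrier holds: the barrier in electronic energy above the reactant at its lowest located minimum at ωB97M-V/def2-TZVP//B3LYP-D3(BJ)/def2-SVP in the gas phase on the chair path, 24.4 kcal/mol, is lower than that on the boat path, 25.7 kcal/mol. On the size of the gap, the blind forecast of 4.0 kcal/mol for the gap by which the chair path would lie below the other, both barriers taken in electronic energy above the reactant at its lowest located minimum at ωB97M-V/def2-TZVP//B3LYP-D3(BJ)/def2-SVP in the gas phase, came out 2.7 kcal/mol too large.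

The chair path is favoured over the boat path, of the paths computed, and the barrier in electronic energy above the reactant at its lowest located minimum at ωB97M-V/def2-TZVP//B3LYP-D3(BJ)/def2-SVP in the gas phase of the boat path lies 1.3 kcal/mol above that of the chair path.

Both paths end at the same racemic product. The reaction energy in electronic energy between the reactant and the product, each at its lowest located minimum at ωB97M-V/def2-TZVP//B3LYP-D3(BJ)/def2-SVP in the gas phase on the chair path, -33.3 kcal/mol, and that on the boat path, -33.0 kcal/mol, are about the same. The small gap between them can only come from the conformers computed.

Now the bonds themselves, which is where I look when two routes share a substrate. Bond orders are Wiberg bond orders in the IAO basis and charges are IAO charges, at B3LYP-D3(BJ)/def2-SVP. Two questions remain: where the saddle point sits along each path, and which of the two drawn bonds has changed the further. The transition state is early in both paths. O5-C1 is further along than C3-C6 at the boat transition state, and at the chair transition state, C3-C6 is less advanced than O5-C1. The two paths are about the same in the share of its change in bond order that C3-C6 has made, the share of its change in bond order that O5-C1 has made, the charge on C3, the charge on O5, the charge on C1 and the charge on C6, all at the transition state.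

As a last check I go back to the method behind the geometries, where the same two barriers can be read again. There, the barrier in electronic energy above the reactant at its lowest located minimum at B3LYP-D3(BJ)/def2-SVP in the gas phase on the chair path, 19.3 kcal/mol, is lower than that on the boat path, 20.4 kcal/mol.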